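Notes to self on a three-way fragmentation. The forecaster could see the drawn structures, the list of bonds that change, and which quantities were asked for. It saw nothing from the calculation itself. The reactant is `C=C(O)CC(O)C(O)O`, with labels `C=[C:6](O)[CH2:5][CH:3](O)[CH:1](O)[OH:9]`, and the product side holds three molecules: `O=CO`, `C=CO` and a second `C=CO`.

What the drawings say. H9 sits on O9, O9 on C1, C1 on C3, C3 on C5, C5 on C6. Add the new contact between C6 and H9 and the reacting atoms make a ring of six. C6-H9 forms. O9-H9 breaks, C1-C3 breaks, C5-C6 breaks. C1-O9 rises to a double bond and C3-C5 rises to a double bond.

Now the forecast. The forecaster reasoned that breaking two carbon-carbon single bonds in one step would be the main cost. It reasoned that the new carbonyl at C1 should be a strong one, and that this should ease the cleavage of C1-C3. The forecaster argued that the hydroxyl group on C3 could feed its lone pair into the double bond growing next to it. It expected these gains to repay only part of the cost at the transition state. The barrier was expected to sit above that of an ordinary hydrogen shift but below that of a fragmentation lacking such help. For the geometry, the forecaster thought that the hydrogen transfer would run somewhat further than the carbon-carbon cleavages. It guessed a stretched O9-H9 and an elongated C5-C6 on those grounds. The forecaster judged that all the bond changes should sit near their middle, and that the transition state would be central.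

Next, the calculation, geometry before energy. The saddle point shows 1.22 Å for C6-H9 and 1.37 Å for O9-H9 and 1.96 Å for C1-C3 and 2.04 Å for C5-C6 at the transition state. For the electronic picture, the charges are IAO charges and the bond orders are of Wiberg's kind, in the IAO basis, at B3LYP-D3(BJ)/def2-SVP on the data set's geometries. On how far each bond has come: O9-H9 stands at 64% of its change in bond order at the transition state, and C6-H9 stands at 61% of its change in bond order. For the carbon-carbon pair: C1-C3 stands at 45% of its change in bond order, and C5-C6 stands at 58% of its change in bond order. Over the whole set, on average the four forming and breaking bonds stand at 57% of their change in bond order. The two bonds gaining double-bond character appear as C1-O9 with a bond order of 1.36 and C3-C5 with a bond order of 1.31.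

Energies. A convention to fix beforehand: what follows is electronic energy at B3LYP-D3/TZVP in the gas phase wherever nothing else is named, with each barrier counted from the reactant as the data set optimised it on its own. The energies are the RGD1 data set's own, at B3LYP-D3/TZVP; the set assigned the saddle point to this reaction with a trained classifier and reports no path followed from it at a DFT level; bond orders and charges are ours, at B3LYP-D3(BJ)/def2-SVP on the data set's geometries. The calculation gives a 79.1 kcal/mol barrier in electronic energy at B3LYP-D3/TZVP in the gas phase (above the reactant as the data set optimised it on its own). For the balance of the two sides it gives a reaction energy of 29.3 kcal/mol in electronic energy at B3LYP-D3/TZVP in the gas phase (between the molecules of the two sides, each as the data set optimised it on its own). For the back reaction it gives a reverse barrier of 49.8 kcal/mol in electronic energy at B3LYP-D3/TZVP in the gas phase (above the separate products, each as the data set optimised it on its own).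

Verdicts, item by item. On the height: the blind forecast of 42.0 kcal/mol for the barrier in electronic energy at B3LYP-D3/TZVP in the gas phase (above the reactant as the data set optimised it on its own) came out 37.1 kcal/mol too low. On the hydrogen's old bond: the blind forecast of 1.30 Å for O9-H9 at the transition state came out 0.07 Å too short, which counts as a hit. On the carbon-carbon bond at C6: the forecast of 2.15 Å for C5-C6 came out 0.11 Å too long, which counts as a hit. On the look of the saddle point: the blind forecast that the transition state would be central holds: this is a central transition state.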